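How does this azide lose its nitrogen and become an isocyanate, and in what sequence do the bonds move?

Start with the bonds that have to be made and broken in `O=[C:3]([N:6]=[N+:8]=[N-:9])[c:1]1cccc(Cc2ccccc2)c1>>[N:9]#[N:8].O=[C:3]=[N:6][c:1]1cccc(Cc2ccccc2)c1`: C1-N6 forms, C1-C3 breaks and N6-N8 breaks. Take the atoms one at a time, reading from the drawing. C1 is a ring carbon, and in the reactant `[N-:9]=[N+:8]=[N:6][C:3](=O)[c:1]1cccc(Cc2ccccc2)c1` it is bonded to the carbonyl carbon C3. C3 also holds the oxygen and N6. N6 is the inner nitrogen of the azide chain, bonded to C3 and N8; N8 carries the positive formal charge and N9 the negative one. On the other side of the arrow, N8 and N9 stand as `[N:9]#[N:8]`, and C1 is bonded to N6 in `O=[C:3]=[N:6][c:1]1cccc(Cc2ccccc2)c1`. So N6 swaps its partner N8 for C1, and C3 keeps the oxygen and N6. C3-N6 rises to a double bond, and N8-N9 to a triple bond. The second ring, joined through a methylene bridge at the meta position, is drawn alike on both sides.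

As drawn, from left to right, this step is a Curtius rearrangement.

That leaves a few things open, and I will ask each one at the place on the path where it can be answered. Two conventions come before any number. Energies are given in electronic energy at B3LYP-D3(BJ)/def2-SVP in the gas phase, unless something else is named, and a barrier is counted from the minimum at the reactant end of the path. The bond orders are of Wiberg's kind, in the IAO basis and the charges are IAO charges.

Keep your eye on C1-N6, C1-C3 and N6-N8. In the calculation, 1% into the stretch of the path in which the bonds change, the electronic energy at B3LYP-D3(BJ)/def2-SVP in the gas phase stands at 16.7 kcal/mol above the minimum at the reactant end of the path; C1-N6 is 2.36 Å long (bond order 0.02), C1-C3 is 1.52 Å long (0.94), N6-N8 is 1.34 Å long (1.33).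

Where does the transition state lie? The transition state lies at 22% of the stretch of the path in which the bonds change. Judged by how far the bond changes have come, the transition state is early.

How high is that saddle point? The calculation gives a 40.8 kcal/mol barrier in electronic energy above the minimum at the reactant end of the path at B3LYP-D3(BJ)/def2-SVP in the gas phase. Beside it stands a 31.7 kcal/mol barrier in electronic energy above the minimum at the reactant end of the path at ωB97M-V/def2-TZVP//B3LYP-D3(BJ)/def2-SVP in the gas phase.

Now for the sequence you asked about. Do the bonds change together or one after the other? Along the path C1-N6 lags behind N6-N8, and along the path N6-N8 changes before C1-C3. At what point is N6-N8 half changed? N6-N8 is half changed at 17% of the stretch of the path in which the bonds change. And the two bonds at C1? C1-N6 is half changed at 44% of that stretch, and C1-C3 is half changed at 44% of that stretch. The path has a single stage.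

Return to C1 and take C1-N6 and C1-C3 once more, with N6-N8 beside them. 74% into the stretch of the path in which the bonds change, the electronic energy at B3LYP-D3(BJ)/def2-SVP in the gas phase stands at 15.6 kcal/mol below the minimum at the reactant end of the path; C1-N6 is 1.47 Å long (bond order 0.90), C1-C3 is 1.97 Å long (0.12), N6-N8 is 2.55 Å long (0.01).

At 74% of that stretch the path is not yet at its end: the energy there lies 30.6 kcal/mol above the minimum at the product end of the path. For the step as a whole the calculation gives a reaction energy of -46.2 kcal/mol in electronic energy between the minima at the two ends of the path at B3LYP-D3(BJ)/def2-SVP in the gas phase. B3LYP-D3(BJ)/def2-SVP puts this step's reaction energy too high: on the same geometries ωB97M-V/def2-TZVP gives -54.2 kcal/mol.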